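Study notes on one step, written for myself: `c1cccc2c1cc(-c1cnccc1/[CH:4]=[CH:8]/C(=O)OCC)cc2.[CH:1]1=[CH:7][CH:2]=[CH:6]C1>>[CH:7]1=[CH:2][C@H:6]2C[C@@H:1]1[C@H:4](c1c(-c3ccc4ccccc4c3)cncc1)[C@H:8]2C(OCC)=O`.

Substituents come first. On the substrate, the alkene carbon C8 carries the ethyl ester group, and C4 carries a pyridine ring, joined through the ring carbon para to the nitrogen. The ring carbon next to that attachment bears a naphthyl group. The other alkene carbon substituents are plain hydrogens, one on C8 and one on C4. In the cyclopentadiene, C1 and C6 are the ring carbons bonded to the methylene group, C7 and C2 lie between them and are bonded to each other, and each of these four carbons carries one hydrogen.

Now the two sides, set next to each other. C4-C1 and C8-C6 form. In the product, the methylene group bridges C1 and C6. C8-C4 falls to a single bond, C1-C7 and C2-C6 each drop to a single bond, and C7-C2 rises to a double bond.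

In kind, the step is a Diels-Alder reaction.

Charges and Wiberg bond orders come from GFN2-xTB.

Open questions for the saddle point. C4 and C8 carry different groups, and C1 and C6 are alike as drawn: are the two new contacts equally long? What are their bond orders, and what has become of the double bonds of both molecules? Which partner gives electrons? Then how large is the barrier, and what is the energy of the whole step? Behind the geometries and energies stands a neural network potential named OrbMol v2. The potential aims to copy ωB97M-V with def2-TZVPD. Energies and geometries both include a correction from a small network trained on related steps at the potential's target DFT level.

Contacts first. C4-C1 in the transition structure, 2.14 Å, is shorter than C8-C6, 2.25 Å. For scale, the calculation shows C4-C1 measuring 1.57 Å at the path's product end and a C8-C6 distance of 1.57 Å at the product end.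

Next, the bond orders. For the new bonds, the saddle point shows C4-C1 with a bond order of 0.35 at the saddle and C8-C6 with a bond order of 0.30. The alkene bond of the substrate appears as C8-C4 with a bond order of 1.42. Around the diene carbons come C1-C7 with a bond order of 1.44, C7-C2 with a bond order of 1.41 and C2-C6 with a bond order of 1.46.

On the electrons: the cyclopentadiene has given up electron density at the transition state, and the substrate has taken up electron density at the transition state.

Energies remain to be noted.

Counting starts at the separate molecules, with gas-phase electronic energy.

For the climb, the calculation comes to a barrier of 11.6 kcal/mol. The whole step carries a -27.7 kcal/mol reaction energy between the separate, relaxed molecules of both sides. The barrier is that of a single initial conformer. The carbonyl group on the alkene lies under the diene (endo), and the other approach is not told here.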